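Look at what sits on the reacting atoms before you think about any energy. In `[CH:3]#[N+:6][CH2-:8]`, a nitrile ylide, C3 carries one hydrogen, N6 carries the positive charge and C8 is a methylene end with the negative charge. In `O=C(c1ccco1)[CH:2]=[CH2:9]`, C2 bears the furoyl group and one hydrogen, while C9 is a terminal methylene.

In how many ways can the two ends of the ylide meet the two ends of the alkene? In two, and each gives a five-membered ring. On path 1, C3-C9 forms and C8-C2 forms, giving `O=C(c1ccco1)[C@@H:2]1[CH2:9][CH:3]=[N:6][CH2:8]1`. On path 2, C3-C2 forms and C8-C9 forms, giving `O=C(c1ccco1)[C@@H:2]1[CH:3]=[N:6][CH2:8][CH2:9]1`. On both paths C9-C2 drops to a single bond and C3-N6 drops from a triple to a double bond. Now read the two rings. On path 1, C2 is bonded to the two ring methylenes C8 and C9. On path 2, C2 is bonded to the imine carbon C3 and the methylene C9.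

What would you expect from the structures alone? The forecaster reasoned that the filled orbital of the ylide would pair with the empty orbital of the alkene. It judged that C9 would be the more electrophilic alkene carbon, because the acyl group would withdraw density through C2. The forecaster pictured a bent ylide with a carbene-like C3, and it reasoned that the largest filled lobe would lie on C3 and not on C8. The strongest stabilizing interaction should then pair C3 with C9, the bond pattern of path 1. Path 2 would be electronically mismatched, with C3 bonding to the less electrophilic C2. The forecaster expected that path 1 would have the lower barrier, and it also guessed the size of the gap.

What follows is electronic energy at ωB97M-V/def2-TZVP on geometries from B3LYP-D3(BJ)/def2-SVP in the gas phase wherever nothing else is named, with each barrier counted from the separated molecules. Concerning the order of the two barriers, the blind forecast that path 1 would have the lower barrier holds: the barrier in electronic energy above the separated molecules at ωB97M-V/def2-TZVP//B3LYP-D3(BJ)/def2-SVP in the gas phase on path 1, -1.5 kcal/mol, is lower than that on path 2, 0.1 kcal/mol. The blind forecast of 2.5 kcal/mol for the gap by which path 1 would lie below the other, both barriers taken in electronic energy above the separated molecules at ωB97M-V/def2-TZVP//B3LYP-D3(BJ)/def2-SVP in the gas phase, came out 0.9 kcal/mol too large, which counts as a hit.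

Set the two paths side by side, and the barrier in electronic energy above the separated molecules at ωB97M-V/def2-TZVP//B3LYP-D3(BJ)/def2-SVP in the gas phase of path 2 lies 1.6 kcal/mol above that of path 1. Path 1 is favoured over path 2, of the paths computed.

Now go to the saddle points, both of them with the furoyl carbonyl group s-cis to the reacting C9-C2 double bond. Bond orders are Wiberg bond orders in the IAO basis, at B3LYP-D3(BJ)/def2-SVP. How far have the forming bonds come? Start with path 1. C3-C9 has made 23% of its change in bond order at the transition state of path 1, and C8-C2 has made 11% of its change in bond order. On average the two forming bonds stand at 17% of their change in bond order. Path 2 makes the other pair of bonds. C3-C2 has made 16% of its change in bond order at the transition state of path 2, and C8-C9 has made 26% of its change in bond order. On average the two forming bonds stand at 21% of their change in bond order.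

Where do these saddle points stand on the way from reactants to product? The transition state is early in both paths. Put the two mean values next to each other, and the mean share of their change in bond order that the two forming bonds have made at the transition state of path 1, 17%, and that at the transition state of path 2, 21%, are about the same. And how do the two paths compare in synchronicity? Here the synchronicity at the transition state of path 2, 0.76, is larger than that at the transition state of path 1, 0.67.

What about the two rings at the end of the paths? The reaction energy in electronic energy between the separate, relaxed molecules of the two sides at ωB97M-V/def2-TZVP//B3LYP-D3(BJ)/def2-SVP in the gas phase on path 1, -77.1 kcal/mol, and that on path 2, -76.1 kcal/mol, are about the same. Finally, the barrier in electronic energy above the separated molecules at B3LYP-D3(BJ)/def2-SVP in the gas phase on path 2, -2.2 kcal/mol, is higher than that on path 1, -3.9 kcal/mol.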